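A forecaster was shown the structures of this step and the bonds that change, and no number of the calculation: `c1c(cc(C#C)cc1)NC(=O)Nc1cc(-c2onc(-c3c(c[c:9]([cH:6][cH:3]3)NC(=O)c3cnccc3)Cl)n2)ccc1.[CH3:5]>>n1c(-c2cc(ccc2)NC(=O)Nc2cccc(C#C)c2)onc1C1[CH:3][C@H:6]([C:9](NC(=O)c2cnccc2)=CC=1Cl)[CH3:5]`. The step is an addition of a small carbon radical to a carbon of a six-membered aromatic ring. C5 is the carbon of the methyl radical. C6 is a ring carbon bearing hydrogen, joined to C3 and to C9, and C9 carries the amide nitrogen. The new bond C6-C5 forms, and in the product C6 bears both hydrogen and the methyl group. The product is drawn with C3-C6 and C6-C9 as single bonds and with the unpaired electron on C3.

The forecaster pictured a radical with spin spread over C3, C9 and the chlorine-bearing carbon. The forecaster reasoned that the methyl radical is small and reactive, so the transition state should come early. The forecaster assumed that addition to a plain benzene ring would set the electronic barrier and that the substituents would help only slightly. The amide nitrogen on C9 could donate its lone pair to the delocalized radical. The chlorine should give small stabilization. The oxadiazole ring should lower the acceptor orbitals of the reacting ring, which would suit a radical close to nucleophilic. A small radical should pay little for the amide group beside C6. Bringing two separate species together at one atmosphere should cost translational and rotational entropy, and the forecaster reasoned that this would add to the free energy. The forecaster concluded that the forming bond should remain long at an early transition state.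

For the energies below, energies are gas-phase free energy (298 K, 1 atm, low modes after Grimme), measured from the separated molecules. The neural network potential OrbMol v2 provided energies and structures.

The addition of the methyl radical to C6 has an 18.7 kcal/mol barrier. The blind guess of 17.0 kcal/mol for the barrier ended up 1.7 kcal/mol too low. Between the two sides of the step the calculation places a reaction energy of -4.9 kcal/mol between the separate, relaxed molecules of the two sides. The path was followed from a single initial conformer.

Now the geometry of the ring around the attacked carbon. The two ring bonds at C6 appear with C3-C6 of length 1.38 Å at the start of the path and C6-C9 at 1.39 Å in the path's first minimum. Then come C3-C6 at 1.40 Å at the transition state and C6-C9 at 1.42 Å at the saddle point. The optimised structures then give a C3-C6 distance of 1.49 Å at the product end and C6-C9 at 1.51 Å at the product end. The new bond stands with C6-C5 of length 1.55 Å at the product end. The remaining length is C6-C5 at 2.20 Å in the transition structure. The guess of 2.30 Å for C6-C5 lay 0.10 Å too long. The potential stands in for ωB97M-V/def2-TZVPD. The energy of the separated reactants was raised by four tenths of a kcal/mol, to match DFT on like steps.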